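Notes to self, on one step. What the forecaster could see: the structures, the bonds that change, the level and the medium. What it could not see: any number from the calculation. Start where it started, with the labelled reaction: `C/[CH:4]=[CH:9]/CCC/[CH:6]=[C:3](\C(F)(F)F)[CH:7]=[CH2:2]>>C[C@@H:4]1[CH2:2][CH:7]=[C:3](C(F)(F)F)[C@H:6]2CCC[C@H:9]21`

The step drawn here, read from left to right, is an intramolecular Diels-Alder reaction.

Reading the left side atom by atom: C2, C7, C3 and C6 make up the diene, with double bonds C2-C7 and C3-C6 and the trifluoromethyl group on C3. The alkene C4-C9 carries a methyl group on C4. Three methylene carbons link C9 to C6, and that chain is the tether. Two bonds form, C2-C4 and C6-C9. Reading across to the right side, C7-C3 rises to a double bond, while C2-C7, C3-C6 and C4-C9 each drop to a single bond. The product has a six-membered ring of C2, C7, C3, C6, C9 and C4. A five-membered ring of C6, C9 and the three methylene carbons is fused to it.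

Now the forecaster's line of thought. It thought the two forming bonds should come out unequal. The forecaster reasoned that the tether would keep C6 and C9 near one another, so C6-C9 should be the shorter forming bond at the transition state. It expected the methyl group on C4 to push C2-C4 out to the greater distance.

On the energy, the forecaster judged that the dienophile would be electron-rich but unpolarized. It expected the trifluoromethyl group to lower the diene orbitals and to steer bond formation only weakly from the internal carbon C3. The forecaster concluded that no good donor-acceptor match should exist here. It expected the tether to add a cost as it bent the dienophile over the diene in the cis geometry. The forecaster inferred its barrier figure from those two points.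

For the look of the transition state, the forecaster reasoned that both distances should be ordinary values, and it expected the step to be only modestly exothermic. It concluded that the transition state should be central.

Now the calculation, beginning with the energy. What follows is electronic energy at ωB97M-V/def2-TZVP on geometries from B3LYP-D3(BJ)/def2-SVP in the gas phase wherever nothing else is named, with each barrier counted from the minimum at the reactant end of the path. How high is the climb? On the geometries optimised at B3LYP-D3(BJ)/def2-SVP, the saddle point's and those of the minima on both sides, the barrier in electronic energy above the minimum at the reactant end of the path in the gas phase comes to 21.4 kcal/mol at B3LYP-D3(BJ)/def2-SVP, 23.5 kcal/mol at B3LYP-D3(BJ)/def2-TZVP, 25.5 kcal/mol at M06-2X/def2-TZVP, 19.3 kcal/mol at PBE0-D3(BJ)/def2-SVP and 26.2 kcal/mol at ωB97M-V/def2-TZVP. The blind forecast of 29.0 kcal/mol for the barrier in electronic energy above the minimum at the reactant end of the path at ωB97M-V/def2-TZVP//B3LYP-D3(BJ)/def2-SVP in the gas phase lies 2.8 kcal/mol over the calculated value.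

Two continuum checks belong in these notes as well. Going from the gas phase to the SMD (solvation model based on density) continuum model of acetonitrile at B3LYP-D3(BJ)/def2-SVP, in electronic energy, moves the barrier, counted from the reactant at its lowest located minimum, by 0.2 kcal/mol, which counts as about the same. Going from the gas phase to the SMD (solvation model based on density) continuum model of toluene at B3LYP-D3(BJ)/def2-SVP, in electronic energy, moves the barrier, counted from the reactant at its lowest located minimum, by 0.1 kcal/mol, which counts as about the same. For the step as a whole, the calculation has a reaction energy in electronic energy between the minima at the two ends of the path at ωB97M-V/def2-TZVP//B3LYP-D3(BJ)/def2-SVP in the gas phase that comes to -37.6 kcal/mol. At this level the step is more exothermic than the forecaster expected.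

Next, the saddle point itself, which has a single imaginary frequency of 471i cm-1. C2-C4 makes up 58% of the stretching of the two forming bonds in the imaginary mode, and C6-C9 makes up 42% of the stretching of the two forming bonds in the imaginary mode.

Now the geometry, one forming bond at a time. The optimised structure has a C2-C4 distance of 2.26 Å at the transition state. The forecast of 2.32 Å for C2-C4 is 0.06 Å longer than the calculated value and counts as a hit. The other forming bond comes in with a C6-C9 distance of 2.29 Å. The forecast of 2.18 Å for C6-C9 is 0.11 Å shorter than the calculated value and counts as a hit. For comparison, the product structure has a C2-C4 distance of 1.55 Å at the product end of the path and a C6-C9 distance of 1.56 Å.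

How far have the bonds come at the saddle point? To answer in bond orders, one convention goes down here: the charges are IAO charges and the bond orders are of Wiberg's kind, in the IAO basis, at B3LYP-D3(BJ)/def2-SVP. The bond order of C2-C4 at the transition state, 0.35, and that of C6-C9, 0.33, are about the same. In the diene unit the transition state has C7-C3 with a bond order of 1.33 at the transition state, C2-C7 with a bond order of 1.53 and C3-C6 with a bond order of 1.45. The alkene unit contributes C4-C9 with a bond order of 1.51.

Last question: what does the whole path look like? Along the path the bonds change in one stage, and the calculation has a synchronicity of 0.98 at the transition state. At the transition state, C2-C4 and C6-C9 are about equally far along. C2-C4 has made 35% of its change in bond order at the transition state, and C6-C9 has made 34% of its change in bond order. On average the two forming bonds stand at 34% of their change in bond order. The blind forecast that the transition state would be central does not hold: the transition state is early.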